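What happens in this step, bond by bond, and how high is its barrier?

Let us begin with the drawing: `O=[S:6]1(=O)[CH2:5][CH:4]=[CH:3][C:8](c2ccc(C(F)(F)F)cc2)=[CH:9][CH2:2]1>>O=[S:6]=O.FC(F)(F)c1ccc(/[C:8](=[CH:3]/[CH:4]=[CH2:5])[CH:9]=[CH2:2])cc1`. The sulfur, S6, carries two oxygens, each drawn with a double bond, and its two ring neighbours are C5 and C2, both methylene carbons. Next to C5 stands C4, and next to C2 stands C9; each of these carries one hydrogen and belongs to a carbon-carbon double bond. C8, the partner of C9 in its double bond, carries a phenyl ring with a trifluoromethyl group in the para position.

The step drawn here, read from left to right, is a cheletropic loss of sulfur dioxide from a 2,7-dihydrothiepine 1,1-dioxide to a hexa-1,3,5-triene whose middle double bond is cis along the chain.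

Count the ring of the reactant: S6, C5, C4, C3, C8, C9 and C2 make seven atoms, one sulfur and six carbons. Its two double bonds, C4-C3 and C8-C9, are joined by the single bond C3-C8. The two bonds that break are C5-S6 and C2-S6, and S6 departs bearing just its two oxygens, as sulfur dioxide, `O=S=O`. Along the six carbons, C5-C4 rises to a double bond, C4-C3 drops to a single bond, C3-C8 rises to a double bond, C8-C9 drops to a single bond, and C9-C2 rises to a double bond. The new molecule, `[CH2:5]=[CH:4]/[CH:3]=[C:8](\[CH:9]=[CH2:2])c1ccc(C(F)(F)F)cc1`, is an open chain: C5 and C2 are now its terminal methylene ends, each bonded to one carbon, and the aryl-bearing C8 stands on the new middle double bond.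

Geometries from B3LYP-D3(BJ)/def2-SVP; on them electronic energies in the gas phase, barriers from the reactant at its lowest located minimum. +1.8 kcal/mol: by so much this step's barrier moves from B3LYP/def2-SVP, 21.2 kcal/mol, to B3LYP-D3(BJ)/def2-SVP, 23.0 kcal/mol. Its class, 109 steps computed alike, has a median of +1.6 kcal/mol for that change, with eight of ten from +0.8 kcal/mol to +1.8 kcal/mol: this step lies at the upper edge of that span. The barrier at B3LYP-D3(BJ)/def2-SVP of a next step computed alike is estimated by its barrier at B3LYP/def2-SVP with the class's median added, give or take 0.8 kcal/mol: in the class itself that held for eight of ten or more of the steps. Taken as it is, this step's barrier at B3LYP/def2-SVP misses the one at B3LYP-D3(BJ)/def2-SVP by 1.8 kcal/mol; with the median added it reads 22.8 kcal/mol and misses by 0.2 kcal/mol: within the allowance. This step is itself among the 109 steps counted. With the geometries unchanged, a better level, ωB97M-V/def2-TZVP, gives this step a barrier of 39.7 kcal/mol.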